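How high is the barrier here? I turn to the drawing. `c1c(F)ccc(c1F)Oc1cc2c[n:9][c:8](nc2n(c1=O)C)[N:6]1[CH2:3][CH2:5][CH:2]([CH2:1]O)[CH2:4][CH2:7]1` I read the moving part off it: C3-C5-C2-C4-C7-N6, a saturated ring closed through N6. The source of the energies and geometries is a neural network potential, OrbMol v2. I check the labels once. N6 is bonded to C8 of the fused diazine ring, and C8 carries N9 as a neighbour. The step is a piperidine ring leaving its chair. I look at the other end of the ring. C2 carries C1, and C1 carries a hydroxyl group. The chair is the one in which C1 on C2 is axial. Whether this chair is the lower of the two was not computed. The fluorinated aryl ether sits on the far side of the fused rings, away from the moving atoms. Where does the ring go? The ring begins as a chair and ends as a boat-like form.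

The forecaster began from ordinary piperidine rings and judged that features of this drawing would lower both the barrier and the end. It reasoned that N6, attached to the electron-poor diazine ring, would share its lone pair with that ring and sit nearly planar, which would flatten that corner and cut the eclipsing cost of the passage. It then noted that C1 already pressed against the hydrogens on C3 and C7 in the start, and that a twist form would relieve most of this strain, leaving the end nearer the start than in a plain ring. It allowed the hydroxyl on C1 only a minor gain from pointing across the ring towards N6, as N6 is a poor base. It took the aryl contacts with C3 and C7 to change little and gave the remote fluorinated ether no role. It settled on a barrier somewhat under the ordinary piperidine value and an end well above the start.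

Now the calculation. Counting starts at the first minimum, with gas-phase electronic energy. It gives a saddle point 5.1 kcal/mol above the start. One initial conformer underlies the barrier. For the barrier the forecast came to 9.5 kcal/mol, 4.4 kcal/mol too high. Where does the end sit? The end lies 1.9 kcal/mol above the start. On end minus start the forecaster gave 3.8 kcal/mol, which is 1.9 kcal/mol too high. I also write down a barrier of 3.2 kcal/mol for the way back. What does the ring look like at the top? At the saddle point the ring's puckering amplitude comes to 0.59 Å; it is 0.54 Å in the chair and 0.74 Å in the boat-like form. Then I turn to the link between the rings. At the transition state the twist about C8-N6 (zero when flat) comes to about 5°. I finish the geometry at the nitrogen corner. The total of the bond angles around N6 reads 360° in the transition state, against about 360° in the chair and about 360° in the boat-like form. The potential stands in for ωB97M-V in def2-TZVPD. I stop the account at this step. The inverted chair lies beyond this step and was not calculated.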